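As drawn, the reaction `CC(=O)[N-:5][N+:6](C)=[CH2:8].Br[C:3]#[CH:1]>>CC(=O)[N:5]1[N:6](C)[CH2:8][C:3](Br)=[CH:1]1` carries an acetyl group on N5, a methyl group on N6, two hydrogens on C8, a bromine atom on C3 and a hydrogen on C1.

As drawn, from left to right, this step is a 1,3-dipolar cycloaddition of an azomethine imine to an alkyne.

What is the azomethine imine here? It is `CC(=O)[N-:5][N+:6](C)=[CH2:8]`, a chain of three atoms, N5, N6 and C8. N5 carries a formal negative charge and N6 a formal positive charge, and N6 is double-bonded to C8, a methylene end. The acetyl group joins N5 through its carbonyl carbon. The methyl group sits on N6, the middle atom of the chain, which takes part in neither forming bond.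

What is the alkyne? It is `Br[C:3]#[CH:1]`. A triple bond joins C3 and C1, bromine sits on C3 and hydrogen on C1. These two substituents are all that this partner bears.

Which atoms are joined? Two bonds form. C8-C3 is a new bond between the methylene end and the carbon that bears bromine. N5-C1 is a new bond between the nitrogen that bears the acetyl group and the carbon that bears hydrogen.

What stands next to each of these new bonds? At C8-C3, the neighbours are N6 with its methyl group on the one end and the bromine atom on the other. At N5-C1, the neighbours are the acetyl group and N6 on the one end and the hydrogen on the other.

What becomes of the multiple bonds? C8-N6 drops to a single bond. C3-C1, a triple bond in the alkyne, is a double bond in the product. No bond breaks as drawn. The bond between the two nitrogens stays in place, and the formal charges on N5 and N6 are absent from the product.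

What comes out? The product is `CC(=O)[N:5]1[N:6](C)[CH2:8][C:3](Br)=[CH:1]1`, and it holds a five-membered ring. Going round it, N5 is bonded to N6, N6 to C8, C8 to C3, C3 to C1, and C1 back to N5. Each group stays on its atom: the acetyl group on N5, the methyl group on N6, the bromine atom on C3. C8 keeps its two hydrogens and stands between N6 and C3.

At B3LYP-D3(BJ)/def2-SVP in the gas phase: electronic energies, counted from the complex of the two partners; a bond's progress is the share made of its change in Wiberg bond order between the path's two ends. This step's barrier is 10.4 kcal/mol and its reaction energy -64.4 kcal/mol. The saddle point has C8-C3 at 2.33 Å (bond order 0.25) and N5-C1 at 2.32 Å (bond order 0.23).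

On the mean the two forming bonds have come 22% of their way at the saddle point; the 57 steps of its class computed alike show a median of 24%, eight of ten between 23% and 26%: this step lies at the lower edge of that span. Up to a reaction energy of -58.7 kcal/mol, their median, these steps make up the more downhill half, with saddle points at a median of 24%; the other half at 25%: in this class the two halves do not part clearly; this step is of the more downhill half. Three classes computed alike, in the order of their median reaction energies, each with that median and with the median of how far the bonds have come at its saddle points: this step's own class, 57 steps: -58.7 kcal/mol, 24%; 90 steps of the kind a Wolff rearrangement: -23.2 kcal/mol, 40%; 408 steps of the kind a cheletropic loss of sulfur dioxide from a 3-sulfolene to a diene: +1.1 kcal/mol, 54%. At the more reliable ωB97M-V/def2-TZVP the median reaction energy for the Wolff rearrangement would be about -33 kcal/mol in place of -23.2 kcal/mol. At ωB97M-V/def2-TZVP the median reaction energy for the cheletropic loss of sulfur dioxide from a 3-sulfolene to a diene would be about +14 kcal/mol in place of +1.1 kcal/mol.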